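In `[CH2:7]=[C:1]1CC[C:6]1=[CH2:2]` a four-membered ring carries two exocyclic methylene groups, C2 on C6 and C7 on C1, and C6 and C1 are ring neighbours. In `[CH2:4]=[CH:5]C=O` the aldehyde group sits on C5, while C4 is an unsubstituted methylene end. The product `O=C[C@H:5]1[CH2:4][CH2:7][C:1]2=[C:6](CC2)[CH2:2]1` shows what must happen. C7-C4 forms and C2-C5 forms. C7-C1, C6-C2 and C4-C5 each drop to a single bond, and C1-C6 rises to a double bond. The reacting atoms form a ring of six atoms at the transition state, which is the exo one, with the aldehyde's carbonyl group s-cis to the C4-C5 double bond.

The forecaster reasoned that the small ring fixes the two methylene groups in the arrangement needed for ring closure, so that no conformational price should be paid. The forecaster thought that the aldehyde group should make the alkene a willing partner for a plain hydrocarbon diene. A barrier of middling height was therefore expected. For the reaction energy the forecaster argued that two pi bonds are traded for two sigma bonds, and it reasoned that conjugation with the aldehyde would stabilise the starting alkene only slightly. A strongly negative value was expected.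

The convention for the energies comes next: the level is ωB97M-V/def2-TZVP//B3LYP-D3(BJ)/def2-SVP in the gas phase and the energies are given in electronic energy, unless something else is named; a barrier is counted from the separated molecules. For this saddle point the calculation finds a barrier in electronic energy above the separated molecules at ωB97M-V/def2-TZVP//B3LYP-D3(BJ)/def2-SVP in the gas phase that comes to 17.7 kcal/mol. On the height of the climb, the blind forecast of 18.0 kcal/mol for the barrier in electronic energy above the separated molecules at ωB97M-V/def2-TZVP//B3LYP-D3(BJ)/def2-SVP in the gas phase came out 0.3 kcal/mol too high, which counts as a hit. The blind forecast of -41.0 kcal/mol for the reaction energy in electronic energy between the separate, relaxed molecules of the two sides at ωB97M-V/def2-TZVP//B3LYP-D3(BJ)/def2-SVP in the gas phase came out 2.8 kcal/mol too high.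

The same saddle point carries other numbers once the kind of energy is changed. With vibrational corrections, going from electronic energy to electronic energy with zero-point energy at B3LYP-D3(BJ)/def2-SVP in the gas phase raises the barrier, counted from the separated molecules, by 2.1 kcal/mol. Next in the series stands a barrier in enthalpy above the separated molecules at ωB97M-V/def2-TZVP//B3LYP-D3(BJ)/def2-SVP in the gas phase that comes to 18.9 kcal/mol. The free energy of activation is the difference in free energy between the transition state and the reactants, and it is the quantity that enters the rate constant. The harmonic treatment leads to a barrier in free energy (harmonic, 1 atm) above the separated molecules at ωB97M-V/def2-TZVP//B3LYP-D3(BJ)/def2-SVP in the gas phase that comes to 32.2 kcal/mol. Treating the low modes separately yields a barrier in free energy (low modes after Grimme, 1 atm) above the separated molecules at ωB97M-V/def2-TZVP//B3LYP-D3(BJ)/def2-SVP in the gas phase that comes to 32.4 kcal/mol. A change of standard state leaves a barrier in free energy (low modes after Grimme, 1 M) above the separated molecules at ωB97M-V/def2-TZVP//B3LYP-D3(BJ)/def2-SVP in the gas phase that comes to 30.5 kcal/mol.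

The geometries can also be kept while the level of theory is exchanged: the barrier in electronic energy above the separated molecules in the gas phase, always with the saddle point and the minima on both sides as optimised at B3LYP-D3(BJ)/def2-SVP, comes to 9.9 kcal/mol at B3LYP-D3(BJ)/def2-SVP, 17.4 kcal/mol at B3LYP/6-31G(d), 12.8 kcal/mol at M06-2X/6-31G(d), 17.1 kcal/mol at ωB97X-D/def2-TZVP and 17.7 kcal/mol at ωB97M-V/def2-TZVP. Two of these steps, written as shifts: set against B3LYP-D3(BJ)/def2-SVP, B3LYP/6-31G(d)//B3LYP-D3(BJ)/def2-SVP raises the barrier, counted from the separated molecules, by 7.5 kcal/mol, both in electronic energy in the gas phase, and set against B3LYP-D3(BJ)/def2-SVP, M06-2X/6-31G(d)//B3LYP-D3(BJ)/def2-SVP raises the barrier, counted from the separated molecules, by 2.8 kcal/mol, both in electronic energy in the gas phase. The medium remains. For acetonitrile, going from the gas phase to the SMD (solvation model based on density) continuum model of acetonitrile at B3LYP-D3(BJ)/def2-SVP, in electronic energy, moves the barrier, counted from the separated molecules, by 0.1 kcal/mol, which counts as about the same. For toluene, going from the gas phase to the SMD (solvation model based on density) continuum model of toluene at B3LYP-D3(BJ)/def2-SVP, in electronic energy, moves the barrier, counted from the separated molecules, by 0.1 kcal/mol, which counts as about the same.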